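Two molecules meet in this step, and the groups on their reacting carbons can be read directly from the drawing. In `Cl/[CH:5]=[CH:6]/[CH:4]=[CH2:7]` a chlorine sits on C5, at one end of a chain of four carbons, while the other end, C7, is a methylene end. In `O=C[C:9](Cl)=[CH2:8]` a chlorine and a formyl group share C9, and its double-bond partner C8 is a methylene end. The reaction as drawn is `Cl/[CH:5]=[CH:6]/[CH:4]=[CH2:7].O=C[C:9](Cl)=[CH2:8]>>O=C[C@:9]1(Cl)[CH2:7][CH:4]=[CH:6][C@@H:5](Cl)[CH2:8]1`. C7-C9 and C5-C8 form, so a ring of six carbons closes. C4-C6 gains double-bond character, and C7-C4 drops to a single bond, as do C6-C5 and C9-C8. The step drawn here, read from left to right, is a Diels-Alder reaction. At the transition state the reacting atoms form a ring of six atoms; the path is exo, with the formyl group as the reference group, and s-cis.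

The forecaster reasoned that the formyl group and the chlorine on C9 would make the dienophile strongly electron-poor and a good partner. The forecaster reasoned that C5 joining C8 and C7 joining C9 would be the less favoured orientation and would cost energy. The forecaster thought a quaternary C9 bearing both groups would raise the barrier further. The forecaster reasoned that trading two pi bonds for two new single bonds and a ring would release a great deal of energy, and it thought the substituents would change that only slightly. It expected the quaternary centre to take back some of that energy.

For the height of the step, the level is ωB97M-V/def2-TZVP//B3LYP-D3(BJ)/def2-SVP in the gas phase, the energies are given in electronic energy and a barrier is counted from the separated molecules, unless something else is named. The calculation arrives at a barrier of 17.4 kcal/mol in electronic energy above the separated molecules at ωB97M-V/def2-TZVP//B3LYP-D3(BJ)/def2-SVP in the gas phase. The blind forecast of 20.0 kcal/mol for the barrier in electronic energy above the separated molecules at ωB97M-V/def2-TZVP//B3LYP-D3(BJ)/def2-SVP in the gas phase was 2.6 kcal/mol too high.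

Every barrier quoted below belongs to one and the same saddle point. The separated molecules are one starting point of the count. The second one yields a barrier of 19.5 kcal/mol in electronic energy above the complex of the two partners at ωB97M-V/def2-TZVP//B3LYP-D3(BJ)/def2-SVP in the gas phase. Counted from the complex of the two partners the barrier in electronic energy at B3LYP-D3(BJ)/def2-SVP in the gas phase is 4.3 kcal/mol higher than counted from the separated molecules. Keep basis-set superposition in mind: with a double-zeta basis, partners that sit close use each other's basis functions, so the complex and the saddle point both come out a few kcal/mol too low relative to the separated molecules.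

Now the level of theory, with the geometries held fixed. Side by side, the barrier in electronic energy above the separated molecules in the gas phase, always with the saddle point and the minima on both sides as optimised at B3LYP-D3(BJ)/def2-SVP, comes to 10.5 kcal/mol at B3LYP-D3(BJ)/def2-SVP, 20.8 kcal/mol at B3LYP/6-31G(d), 10.4 kcal/mol at B3LYP-D3(BJ)/6-31G(d), 13.8 kcal/mol at M06-2X/6-311+G(d,p) and 17.4 kcal/mol at ωB97M-V/def2-TZVP. Going down the levels one at a time, set against B3LYP-D3(BJ)/def2-SVP, B3LYP/6-31G(d)//B3LYP-D3(BJ)/def2-SVP raises the barrier, counted from the separated molecules, by 10.3 kcal/mol; both barriers are in electronic energy in the gas phase. Next, set against B3LYP-D3(BJ)/def2-SVP, B3LYP-D3(BJ)/6-31G(d)//B3LYP-D3(BJ)/def2-SVP moves the barrier, counted from the separated molecules, by 0.1 kcal/mol: the two values count as about the same; both barriers are in electronic energy in the gas phase. Finally, set against B3LYP-D3(BJ)/def2-SVP, M06-2X/6-311+G(d,p)//B3LYP-D3(BJ)/def2-SVP raises the barrier, counted from the separated molecules, by 3.3 kcal/mol; both barriers are in electronic energy in the gas phase.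

The step leads to the ring drawn on the right. The two sides differ by a -48.6 kcal/mol reaction energy in electronic energy between the separate, relaxed molecules of the two sides at ωB97M-V/def2-TZVP//B3LYP-D3(BJ)/def2-SVP in the gas phase. The blind forecast of -36.0 kcal/mol for the reaction energy in electronic energy between the separate, relaxed molecules of the two sides at ωB97M-V/def2-TZVP//B3LYP-D3(BJ)/def2-SVP in the gas phase was 12.6 kcal/mol too high. The path itself spans a -40.1 kcal/mol reaction energy in electronic energy between the minima at the two ends of the path at ωB97M-V/def2-TZVP//B3LYP-D3(BJ)/def2-SVP in the gas phase. The same path also shows a -35.7 kcal/mol reaction energy in electronic energy between the minima at the two ends of the path at B3LYP-D3(BJ)/def2-SVP in the gas phase.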